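`C[N:4]=[N+:5]=[N-:7].CN(C)[C:8]#[C:6]C`

Let us start with the ring of five atoms in which the bonds change: N4, N5 and N7 on one side, C6 and C8 on the other. We write the reaction on the board as drawn: `C[N:4]=[N+:5]=[N-:7].CN(C)[C:8]#[C:6]C>>CN(C)[c:8]1[n:7][n:5][n:4](C)[c:6]1C`. As drawn, from left to right, this step is a 1,3-dipolar cycloaddition of an azide to an alkyne.

Now we read the two partners slowly. In `C[N:4]=[N+:5]=[N-:7]` the three nitrogens stand in a chain, with N4 at one end carrying the methyl group, N5 in the middle with its formal positive charge, and N7 at the other end with its formal negative charge. In `C[C:6]#[C:8]N(C)C` C8 and C6 are joined by a triple bond; C8 carries the dimethylamino group and C6 carries a methyl group. Two bonds form: N4-C6 joins the methylated nitrogen to the carbon with the methyl group, and N7-C8 joins the terminal nitrogen to the carbon with the dimethylamino group. In the ring on the right of the arrow, N5 links N4 and N7, and C6 and C8 complete the circuit. The methyl group on C6 and the methyl group on N4 stand on neighbouring ring atoms. The bonds N4-N5, N5-N7 and C6-C8 lie inside that same ring, and we keep them in view too.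

Now we fix our terms. Here the level is B3LYP-D3(BJ)/def2-SVP in the gas phase, energies are told in electronic energy and a barrier is measured from the complex of the two partners, save where something else is named. Bond orders are Wiberg bond orders in the IAO basis.

With a finger on N4-C6 and N7-C8, we note that once 2% of the stretch of the path in which the bonds change lies behind, the electronic energy at B3LYP-D3(BJ)/def2-SVP in the gas phase has come to 17.6 kcal/mol above the complex of the two partners; N4-C6 measures 2.43 Å (bond order 0.08), N7-C8 measures 2.56 Å (0.07).

Where does the transition state lie on the stretch? The transition state is reached at 29% of the stretch of the path in which the bonds change.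

How high is it? The climb comes out as a barrier that comes to 24.5 kcal/mol above the complex of the two partners, in electronic energy at B3LYP-D3(BJ)/def2-SVP in the gas phase, and beside it stands a barrier that comes to 28.6 kcal/mol above the complex of the two partners, in electronic energy at ωB97M-V/def2-TZVP//B3LYP-D3(BJ)/def2-SVP in the gas phase.

How far have the two forming bonds come there? The two forming bonds have made 22% of their change in bond order at the transition state, on average: by that measure (under 40% early, over 60% late) it is early; where it lies on the way, in per cent of the stretch, is another measure.

Which of N4-C6 and N7-C8 has come further at that saddle point? N4-C6 and N7-C8 are about equally far along at the transition state.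

Do these two bonds change together or one after the other along the path? Along the path N4-C6 and N7-C8 change together.

At what point of the stretch has each of the two made half of its change? N4-C6 reaches half of its change at 53% of the stretch of the path in which the bonds change, and N7-C8 reaches half of its change at 57% of that stretch. The path has a single stage.

Back on N4-C6 and N7-C8, we see that once 73% of the stretch of the path in which the bonds change lies behind, the electronic energy at B3LYP-D3(BJ)/def2-SVP in the gas phase has come to 14.3 kcal/mol below the complex of the two partners; N4-C6 measures 1.70 Å (bond order 0.89), N7-C8 measures 1.70 Å (0.89). The point at 73% of that stretch is not the path's end: its energy stands 55.0 kcal/mol above the minimum at the product end of the path. The calculation gives a -69.3 kcal/mol reaction energy between the minima at the two ends of the path, in electronic energy at B3LYP-D3(BJ)/def2-SVP in the gas phase.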